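On seeing the structures, the forecaster thought of the ketone bridge at once. The step as drawn is `CO[C:1]1=[C:8](c2ccccn2)[C@H:5]2CC[C@@H:4]1[C:7]2=[O:3]>>CO[C:1]1=[CH:4]CC[CH:5]=[C:8]1c1ccccn1.[C-:7]#[O+:3]`. In the reactant, C7 carries O3 and spans the two ring atoms C4 and C5. C1 bears the methoxy group and C8 bears the pyridyl group, and a double bond joins C1 and C8. C4 is attached to C1 and C5 is attached to C8, while a chain of two methylene groups links C4 to C5. The product side shows carbon monoxide beside a six-membered ring that carries two double bonds. C4-C7 and C5-C7 break. C1-C4 and C5-C8 each rise to a double bond, C7-O3 rises to a triple bond, and C8-C1 drops to a single bond.

As drawn, from left to right, this step is a cheletropic loss of carbon monoxide from a cyclic ketone to a diene.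

The forecaster reasoned that the step should have a large driving force. It thought that the carbon-oxygen triple bond and the conjugated diene would be a strong reward, and it expected the bridge to leave easily. The forecaster argued, mistakenly, that the pyridyl group on C8 could spread the radical-like character developing at C5 into its ring; C8 is the middle carbon of the allyl unit, so that character can spread to C1 but not into the pyridyl ring. It inferred that C5-C7 should be the more advanced of the two breaking bonds. The forecaster judged that the methoxy group on C1 would help C4 less strongly, and it expected C4-C7 to trail. The forecaster reasoned that a strongly exothermic step should have a transition state close to the reactant, and it concluded that the saddle point would be early.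

The calculation begins with C5-C7 at 1.53 Å at the reactant end of the path and C4-C7 at 1.55 Å. The optimised saddle point then has C5-C7 at 1.91 Å at the transition state, and the forecast of 2.25 Å for C5-C7 is 0.34 Å longer than the calculated value. The remaining bond to the bridge appears as C4-C7 at 2.37 Å. The forecast of 2.05 Å for C4-C7 is 0.32 Å shorter than the calculated value.

Bond orders give the electronic side of the same structure. The charges are IAO charges and the bond orders are of Wiberg's kind, in the IAO basis, at B3LYP-D3(BJ)/def2-SVP. The two bonds to the bridge retain a bond order of 0.50 for C5-C7 at the transition state and a bond order of 0.26 for C4-C7. The ring bonds come to a bond order of 1.29 for C5-C8, a bond order of 1.44 for C1-C4 and a bond order of 1.24 for C8-C1. The departing carbonyl group carries a bond order of 2.23 for C7-O3. As for how far each bond to the bridge has gone, C5-C7 stands at 47% of its change in bond order, while C4-C7 stands at 71% of its change in bond order. The forecast that C5-C7 would be the more advanced bond does not hold. On average the two breaking bonds stand at 59% of their change in bond order, with a synchronicity of 0.79 at the transition state. The blind forecast that the transition state would be early does not hold: the saddle point is central. The path runs in one stage, and along the path C5-C7 lags behind C4-C7. The bridge carbon shows a charge of 0.40 e on C7 at the reactant end of the path and a charge of 0.19 e on C7 at the transition state.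

What remains is the height of the climb. For the energies, barriers are counted from the minimum at the reactant end of the path; unless something else is named they are given in electronic energy, in the gas phase, at ωB97M-V/def2-TZVP//B3LYP-D3(BJ)/def2-SVP. The balance between the two ends of the step appears as a reaction energy of 7.4 kcal/mol in electronic energy between the minima at the two ends of the path at ωB97M-V/def2-TZVP//B3LYP-D3(BJ)/def2-SVP in the gas phase. The forecast of a strongly exothermic step does not hold at this level: between these minima the step is uphill. Two continuum media come in next. Going from the gas phase to the SMD (solvation model based on density) continuum model of toluene at B3LYP-D3(BJ)/def2-SVP, in electronic energy, raises the barrier, counted from the reactant at its lowest located minimum, by 2.2 kcal/mol. Going from the gas phase to the SMD (solvation model based on density) continuum model of acetonitrile at B3LYP-D3(BJ)/def2-SVP, in electronic energy, raises the barrier, counted from the reactant at its lowest located minimum, by 3.4 kcal/mol. The remaining question is the gas-phase barrier across the methods. With the saddle point and the minima on both sides kept as optimised at B3LYP-D3(BJ)/def2-SVP, the barrier in electronic energy above the minimum at the reactant end of the path in the gas phase comes to 36.1 kcal/mol at B3LYP-D3(BJ)/def2-SVP, 35.8 kcal/mol at B3LYP/6-31G(d), 36.8 kcal/mol at M06-2X/6-311+G(d,p), 36.8 kcal/mol at M06-2X/def2-TZVP and 39.5 kcal/mol at ωB97M-V/def2-TZVP. The blind forecast of 17.0 kcal/mol for the barrier in electronic energy above the minimum at the reactant end of the path at ωB97M-V/def2-TZVP//B3LYP-D3(BJ)/def2-SVP in the gas phase lies 22.5 kcal/mol under the calculated value.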